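Put yourself in the seat of somebody who sees only the drawings. The forecaster thought at once of a four-centre exchange, and it reasoned that such a small ring of reacting atoms should make the step costly. Let me show you what it was looking at before we go on.

The two reactants are `C[CH2:9][C:6](=O)O` and `O[OH:8]`, and the two products are `C[CH3:9]` and `O=[C:6](O)[O:8]O`. Read the labels with me. C9 is the methylene carbon next to the carboxyl carbon C6. O8 is one oxygen of the peroxide, and H8 is the hydrogen on it. Which bonds have to change? C9-C6 breaks and O8-H8 breaks, while C6-O8 forms and C9-H8 forms. The reacting atoms C9, C6, O8 and H8 make a ring of four atoms at the transition state.

Now the reasoning toward the guesses. The forecaster reasoned that an alkyl carbon would be a poor group to hand over, and that passing a hydrogen to carbon inside so small a ring would be awkward. It thought the groups around the ring would help only slightly. The carbonyl on C6 might take up some of the incoming lone pair of O8, the forecaster argued, but the ethyl carbon should find no support for any carbanion-like or radical-like character. The weak oxygen-oxygen bond of the peroxide should not ease anything, the forecaster judged, because that bond is not among those that change. From all this a very high barrier was expected.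

What about the look of the transition state? The forecaster assumed that the bonds gained and the bonds lost would roughly balance in energy. From that balance it inferred that the transition state should be central. The forming C6-O8 bond was expected to be still long there, and the breaking O8-H8 bond was expected to be clearly stretched.

The energies are electronic energies at B3LYP-D3/TZVP in the gas phase, each side as the set optimised it, each molecule on its own: the energies and the saddle point come from the RGD1 data set, which assigned the saddle point to this reaction with a trained classifier and reports no path followed from it at a DFT level. Ours are the bond orders (Wiberg, IAO basis) and the IAO charges, at B3LYP-D3(BJ)/def2-SVP on the set's geometries.

Begin with geometry, one bond at a time. For the new carbon-oxygen contact the optimised saddle point has C6-O8 at 1.77 Å at the transition state. On that distance, the forecast of 1.95 Å for C6-O8 is 0.18 Å longer than the calculated value. And the hydrogen on the peroxide oxygen? The same structure shows O8-H8 at 1.35 Å. The forecast of 1.25 Å for O8-H8 is 0.10 Å shorter than the calculated value and counts as a hit. The other two sides of the ring stand beside these: you find C9-H8 at 1.33 Å and C9-C6 at 1.93 Å.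

How far has each bond come in bond order? For the two forming bonds, C9-H8 has made 38% of its change in bond order, and C6-O8 has made 43% of its change in bond order. For the two breaking bonds, O8-H8 has made 68% of its change in bond order, and C9-C6 has made 56% of its change in bond order. Over the whole ring, the four forming and breaking bonds have made 51% of their change in bond order on average. That brings you to the position of the transition state: the blind forecast that the transition state would be central holds: this is a central transition state.

Energies come at the close. How do the two sides compare? Computed for the step is a -1.2 kcal/mol reaction energy. For the way back the calculation finds a 75.0 kcal/mol reverse barrier above the separate products. In the forward direction the climb comes out as a 73.9 kcal/mol barrier above the separate reactants. As for the height, the blind forecast of 58.0 kcal/mol for the barrier lies 15.9 kcal/mol under the calculated value.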